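`C/[CH:3]=[S+:6]/[O-:7].C[C:1]#[C:8]Br>>C[C@H:3]1[S:6][O:7][C:8](Br)=[C:1]1C`

`C/[CH:3]=[S+:6]/[O-:7].C[C:1]#[C:8]c1ccoc1>>C[C@H:3]1[S:6][O:7][C:8](c2ccoc2)=[C:1]1C`

As drawn, from left to right, either reaction is a 1,3-dipolar cycloaddition of a sulfine (a thiocarbonyl oxide) to an alkyne.

One change separates these two: the group on C8 of the alkyne is a bromine atom in the bromo member and a 3-furyl ring in the 3-furyl member. C8 is itself a reacting atom: it takes a new bond to O7, which puts the changed group directly on an atom that gains a bond. Everything else is shared. The sulfine is the same molecule in both members: C3 carries a methyl group and one hydrogen and is double-bonded to S6, which has the formal positive charge, and S6 is bonded to O7, which has the formal negative charge. The alkyne's other carbon, C1, carries a methyl group. For both members two bonds form, C3-C1 and O7-C8, and nothing is drawn as breaking. C3-S6 drops to a single bond, and C1-C8 is drawn triple on the left and double on the right. The products are rings of five atoms, running C3, S6, O7, C8, C1, with both formal charges gone. C3 is now a stereocentre. C8 keeps its substituent on the ring double bond: bromine in the bromo member's product, the intact 3-furyl ring in the 3-furyl member's.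

All barriers here are electronic energies from one level, B3LYP-D3(BJ)/def2-SVP; two barriers that lie 1.0 kcal/mol or less apart count as too close to call; one set of geometries, from the gas phase, serves both media; a barrier means, for both members, the height above the separated molecules. The barriers in the gas phase are 14.2 kcal/mol for the bromo member and 12.8 kcal/mol for the 3-furyl member; the 3-furyl member's is the lower by 1.4 kcal/mol. In a conductor-like polarizable continuum model of acetonitrile, the bromo member has a barrier of 15.9 kcal/mol and the 3-furyl member one of 15.4 kcal/mol: the two lie 0.5 kcal/mol apart, too close to call. The change from the gas phase to the conductor-like model of acetonitrile moves the bromo member's barrier by +1.7 kcal/mol and the 3-furyl member's by +2.6 kcal/mol; the gap, the 3-furyl member's barrier less the bromo member's, goes from -1.4 kcal/mol to -0.5 kcal/mol: a move of 0.9 kcal/mol. With 562 pairs of 457 reactions of this class counted, a single barrier moves by a median of 3.0 kcal/mol, the gap of a pair by a median of 0.4 kcal/mol, signs left aside; eight of ten gaps keep within 1.0 kcal/mol; 276 of the pairs have a gap that is called in the gas phase: in the conductor-like model of acetonitrile the order is kept in 221 of these, turned round in 1 and too close to call in 54; this pair is among those counted. If a further pair of this class is in question, the gap in the gas phase carries over to the conductor-like model of acetonitrile as it is, within 1.0 kcal/mol in eight cases of ten; the barriers themselves move at least twice as far: 3.0 kcal/mol in the median against 0.4 kcal/mol; the 1.0 kcal/mol comes from the spread of the gaps' moves and holds nothing of the error of the continuum model. The gap of this pair moves by 0.9 kcal/mol, which lies within the 1.0 kcal/mol of eight in ten; the pair's order, called in the gas phase, comes too close to call in the conductor-like model of acetonitrile.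

How often such an estimate holds was counted on some computed cases of the class; for further cases it may hold less often.

A basis as small as def2-SVP describes oxidised sulfur poorly. With the geometries unchanged, a better level, ωB97M-V/def2-TZVP, gives gas-phase barriers of 23.9 kcal/mol for the bromo member and 23.3 kcal/mol for the 3-furyl member.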